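`COC(=O)O[C:7]1=[C:8](Cl)[C:4](=[O:5])[C:6](=[O:3])[O:9]1>>COC(=O)O[C:7]([C:8](Cl)=[C:4]=[O:5])=[O:9].[C-:6]#[O+:3]`

`CC(C)[C:7]1=[C:8](Cl)[C:4](=[O:5])[C:6](=[O:3])[O:9]1>>CC(C)[C:7]([C:8](Cl)=[C:4]=[O:5])=[O:9].[C-:6]#[O+:3]`

As drawn, from left to right, either reaction is a loss of carbon monoxide from a furan-2,3-dione to an alpha-oxoketene.

Both reactants contain the same five-membered ring, made up of C7, C8, C4, C6 and O9. C7 and C8 share the ring double bond, and C8 bears chlorine. C4 carries the carbonyl oxygen O5, C6 carries the carbonyl oxygen O3, and the ring oxygen O9 links C6 to C7. In both reactions the ring bonds O9-C6 and C6-C4 break, which opens the ring and releases C6 and O3 as carbon monoxide. In the open chain, O9-C7 rises to a double bond, C8-C7 drops to a single bond, and C4-C8 rises to a double bond; in the carbon monoxide, C6-O3 rises to a triple bond. The one group that differs stands on C7. In the methoxycarbonyloxy member it is bound to C7 through an oxygen atom, and that oxygen leads to a carbonyl carbon bearing a methoxy group. In the isopropyl member it is bound to C7 through its central carbon. As drawn, C7 neither gains nor loses a bond, and it is the direct neighbour of O9, which loses its bond to C6. Each member gives carbon monoxide and an alpha-oxoketene in which the varied group remains on C7, now a carbonyl carbon with O9 as its oxygen.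

Gaps of 1.0 kcal/mol or less are left uncalled; the geometries come from B3LYP-D3(BJ)/def2-SVP for both levels; the zero of both barriers is the reactant at its lowest located minimum; electronic energy and the gas phase hold for every barrier here. At B3LYP-D3(BJ)/def2-SVP one finds a barrier of 21.2 kcal/mol for the methoxycarbonyloxy member and of 30.7 kcal/mol for the isopropyl member; between the two lies a gap of 9.5 kcal/mol, the methoxycarbonyloxy member being the lower. The methoxycarbonyloxy member's barrier stands at 18.3 kcal/mol and the isopropyl member's at 28.2 kcal/mol at B3LYP-D3(BJ)/def2-TZVP; the gap is 9.9 kcal/mol, and the lower barrier is the methoxycarbonyloxy member's. Going from B3LYP-D3(BJ)/def2-SVP to B3LYP-D3(BJ)/def2-TZVP, the barrier of the methoxycarbonyloxy member moves by -2.9 kcal/mol, that of the isopropyl member by -2.5 kcal/mol; the gap between the two, counted as the isopropyl member's barrier less the methoxycarbonyloxy member's, changes from +9.5 kcal/mol to +9.9 kcal/mol, by 0.4 kcal/mol. With 345 pairs of 238 reactions of this class counted, the sizes of the moves have these medians: 3.4 kcal/mol for a barrier, 0.2 kcal/mol for a gap; for eight of ten gaps the move is 0.7 kcal/mol or less; the order that is called at B3LYP-D3(BJ)/def2-SVP, in 196 pairs, stands at B3LYP-D3(BJ)/def2-TZVP in 179, is turned round in none and is too close to call in 17; this pair is one of those counted. If a further pair of this class is in question, the gap at B3LYP-D3(BJ)/def2-SVP stands for the gap at B3LYP-D3(BJ)/def2-TZVP, give or take 0.7 kcal/mol in eight cases of ten; against a gap's 0.2 kcal/mol, a barrier's own median move is 3.4 kcal/mol: twice as much or more; the 0.7 kcal/mol comes from the spread of the gaps' moves and holds nothing of the error of either level. This pair's own move of the gap, 0.4 kcal/mol, lies within the 0.7 kcal/mol of eight in ten; and the order stands: the lower barrier is the methoxycarbonyloxy member's at B3LYP-D3(BJ)/def2-SVP and at B3LYP-D3(BJ)/def2-TZVP.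

How often such an estimate holds was counted on some computed cases of the class; for further cases it may hold less often.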